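This case starts from the structures as drawn: `Cl[C:9]#[N+:2][O-:5].CC[C:6](C(=O)OC)=[CH2:1]>>CC[C@@:6]1(C(=O)OC)[O:5][N:2]=[C:9](Cl)[CH2:1]1`. The first partner, `[O-:5][N+:2]#[C:9]Cl`, is a nitrile oxide, a chain of C9, N2 and O5 with a chlorine atom on C9. C9 and N2 share a triple bond, N2 carries a formal positive charge and O5 a formal negative charge. The second partner, `[CH2:1]=[C:6](CC)C(=O)OC`, is an alkene whose two carbons are plainly different. C6 bears an ethyl group and a methyl ester group, whereas C1, at the other end of the double bond, is a methylene end with two hydrogens. The drawing of the product settles which end meets which atom of the chain: C1 is bonded to C9, and C6 is bonded to O5. The product, `CC[C@:6]1(C(=O)OC)[CH2:1][C:9](Cl)=[N:2][O:5]1`, therefore holds a five-membered ring that runs from O5 through N2, C9, C1 and C6 back to O5. In that ring C9 keeps its chlorine atom and is joined to N2 by a double bond, and the formal charges of the nitrile oxide are gone. C1 is now a ring methylene group between C9 and C6. C6 has become a quaternary stereocentre bearing O5, C1, the ethyl group and the ester group. The two new bonds, C9-C1 and O5-C6, belong to the same step. At the saddle point the reacting atoms form a ring of five atoms, and the calculation gives the ester carbonyl group as s-cis to the reacting C1-C6 double bond.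

No structure was relaxed in a solvent: each number there rests on single points at the gas-phase geometries and is set against the gas phase; energies are electronic, at B3LYP-D3(BJ)/def2-SVP, the barrier counted from the complex of the two partners; 0.5 kcal/mol or less counts as about the same. For this cycloaddition the calculation finds a barrier of 8.1 kcal/mol in the gas phase. With the conductor-like model, acetonitrile lowers the barrier by 0.4 kcal/mol; toluene lowers it by 0.2 kcal/mol: both count as about the same as in the gas phase. The chlorine atom stays on C9 in every structure of the step. With SMD, acetonitrile lowers the barrier by 1.0 kcal/mol; toluene lowers it by 0.5 kcal/mol: the second counts as about the same as in the gas phase. The two continuum models part most for acetonitrile: SMD gives a barrier 0.6 kcal/mol lower than the conductor-like model. C6 keeps its ethyl group and its ester group throughout the step. By charge is meant the IAO charge. The labelled atoms are C9, N2 and O5 of the nitrile oxide and C6 and C1 of the alkene: as drawn, C9-C1 and O5-C6 are the new bonds, C1-C6 drops to a single bond and C9-N2 drops to a double bond. At the transition state the labelled atoms bear 0.20 e less charge, signs aside, than at the reactant end of the path. Take 100 steps computed alike whose labelled atoms bear over 0.10 e less charge, signs aside, at the transition state: acetonitrile in the conductor-like model lowers the barrier in 31 of them, leaves it about the same in 36 and raises it in 33; this step is among the 36 with about the same barrier; in SMD acetonitrile lowers this step's barrier.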